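Which groups sit at the reacting atoms? In the azide `FC(F)(F)c1ccc([N:5]=[N+:1]=[N-:8])cc1` the nitrogen N5 carries an aryl ring with a trifluoromethyl group opposite the azide, N1 is the central nitrogen with the positive formal charge, and N8 is the terminal one with the negative formal charge. In the alkene `O=C(C(F)(F)F)[CH:4]=[CH2:2]` C2 is a methylene end, and C4 bears a ketone carbonyl that in turn carries a trifluoromethyl group.

What must happen to reach `O=C(C(F)(F)F)[C@H:4]1[N:8]=[N:1][N:5](c2ccc(C(F)(F)F)cc2)[CH2:2]1`? Two bonds form: N5-C2 closes and N8-C4 closes. C2-C4 and N5-N1 each drop to a single bond. At the saddle point the reacting atoms form a ring of five atoms, and the ketone carbonyl is s-trans to the reacting C2-C4 double bond.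

How high should the climb be, judged from the structures alone? The forecaster reasoned that the trifluoromethyl ketone pulls the empty orbital of the alkene down, so that the filled orbital of the azide should control the interaction. It reasoned that the trifluoromethyl group on the aryl ring would work against this, so that the help should stay limited. The forecaster thought that azides add to alkenes with more difficulty than to alkynes. For the reaction energy, the forecaster argued that two sigma bonds would be bought with two pi bonds, so that much energy should be released.

A convention comes before any value: barriers are counted from the separated molecules; unless something else is named they are given in electronic energy, in the gas phase, at ωB97M-V/def2-TZVP//B3LYP-D3(BJ)/def2-SVP. For this saddle point the calculation gives a 15.7 kcal/mol barrier in electronic energy above the separated molecules at ωB97M-V/def2-TZVP//B3LYP-D3(BJ)/def2-SVP in the gas phase. On the height of the climb, the blind forecast of 18.0 kcal/mol for the barrier in electronic energy above the separated molecules at ωB97M-V/def2-TZVP//B3LYP-D3(BJ)/def2-SVP in the gas phase was 2.3 kcal/mol too high. The products lie at a reaction energy in electronic energy between the separate, relaxed molecules of the two sides at ωB97M-V/def2-TZVP//B3LYP-D3(BJ)/def2-SVP in the gas phase that comes to -27.1 kcal/mol. The blind forecast of -32.0 kcal/mol for the reaction energy in electronic energy between the separate, relaxed molecules of the two sides at ωB97M-V/def2-TZVP//B3LYP-D3(BJ)/def2-SVP in the gas phase was 4.9 kcal/mol too low.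

What does the kind of energy do to the value? Zero-point energy is the vibrational energy that a molecule keeps even in its lowest vibrational state. With it included one finds a 16.8 kcal/mol barrier in electronic energy with zero-point energy above the separated molecules at ωB97M-V/def2-TZVP//B3LYP-D3(BJ)/def2-SVP in the gas phase. The enthalpy version is a 16.2 kcal/mol barrier in enthalpy above the separated molecules at ωB97M-V/def2-TZVP//B3LYP-D3(BJ)/def2-SVP in the gas phase. The next kind yields a 30.0 kcal/mol barrier in free energy (harmonic, 1 atm) above the separated molecules at ωB97M-V/def2-TZVP//B3LYP-D3(BJ)/def2-SVP in the gas phase. Treating the low modes differently leads to a 31.3 kcal/mol barrier in free energy (low modes after Grimme, 1 atm) above the separated molecules at ωB97M-V/def2-TZVP//B3LYP-D3(BJ)/def2-SVP in the gas phase. At the other standard state stands a 28.1 kcal/mol barrier in free energy (harmonic, 1 M) above the separated molecules at ωB97M-V/def2-TZVP//B3LYP-D3(BJ)/def2-SVP in the gas phase.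

What do other levels say on the same geometries? Set side by side, the barrier in electronic energy above the separated molecules in the gas phase, always with the saddle point and the minima on both sides as optimised at B3LYP-D3(BJ)/def2-SVP, comes to 9.7 kcal/mol at B3LYP-D3(BJ)/def2-SVP, 8.2 kcal/mol at B3LYP-D3(BJ)/6-31G(d), 12.3 kcal/mol at M06-2X/6-31G(d), 13.0 kcal/mol at PBE0-D3(BJ)/def2-TZVP and 15.7 kcal/mol at ωB97M-V/def2-TZVP. Against the geometry's own level, in electronic energy in the gas phase, the change from B3LYP-D3(BJ)/def2-SVP to B3LYP-D3(BJ)/6-31G(d)//B3LYP-D3(BJ)/def2-SVP lowers the barrier, counted from the separated molecules, by 1.5 kcal/mol. Next, in electronic energy in the gas phase, the change from B3LYP-D3(BJ)/def2-SVP to M06-2X/6-31G(d)//B3LYP-D3(BJ)/def2-SVP raises the barrier, counted from the separated molecules, by 2.6 kcal/mol. Finally, in electronic energy in the gas phase, the change from B3LYP-D3(BJ)/def2-SVP to PBE0-D3(BJ)/def2-TZVP//B3LYP-D3(BJ)/def2-SVP raises the barrier, counted from the separated molecules, by 3.3 kcal/mol.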